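`CC(C)(C)[C:4](/[CH:8]=[C:1](/C)[O:6][CH:9]=O)=[O:5]`

In the reactant, C4 carries a tert-butyl group and the carbonyl oxygen O5, while C1 carries a methyl group and the oxygen O6. The carbon C8, bearing one hydrogen, links C4 to C1 and is double-bonded to C1. O6 is also bonded to C9, the carbon of a formyl group. O5 and O6 therefore stand on the two ends of a three-carbon chain, and C9 sits on one of them. The step as drawn is `CC(C)(C)[C:4](/[CH:8]=[C:1](/C)[O:6][CH:9]=O)=[O:5]>>CC(C)(C)/[C:4](=[CH:8]/[C:1](C)=[O:6])[O:5][CH:9]=O`. The step drawn here, read from left to right, is a 1,5-shift of an acyl group between the two oxygens of an enol ester of a 1,3-dicarbonyl compound. Reading across the arrow, O5-C9 forms and O6-C9 breaks. C4-C8 rises to a double bond, and C1-O6 rises to a double bond. O5-C4 drops to a single bond, and C8-C1 drops to a single bond. The tert-butyl and methyl groups stay on their carbons, and the formyl group has moved from one oxygen to the other.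

One saddle point can be quoted as several numbers, all correct. Which number is meant here, and how far do the others lie from it? Where does the step end? Energies are given in electronic energy at ωB97M-V/def2-TZVP//B3LYP-D3(BJ)/def2-SVP in the gas phase, unless something else is named, and a barrier is counted from the reactant at its lowest located minimum. For this shift the calculation finds a barrier in electronic energy above the reactant at its lowest located minimum at ωB97M-V/def2-TZVP//B3LYP-D3(BJ)/def2-SVP in the gas phase that comes to 11.6 kcal/mol.

The same geometries can be taken through other levels. The barrier in electronic energy above the reactant at its lowest located minimum in the gas phase, always with the saddle point and the minima on both sides as optimised at B3LYP-D3(BJ)/def2-SVP, comes to 10.4 kcal/mol at B3LYP-D3(BJ)/def2-SVP, 10.1 kcal/mol at B3LYP-D3(BJ)/6-31G(d), 9.4 kcal/mol at PBE0-D3(BJ)/def2-SVP and 11.6 kcal/mol at ωB97M-V/def2-TZVP. Two of these levels can be compared directly with the level that produced the geometries. Set against B3LYP-D3(BJ)/def2-SVP, B3LYP-D3(BJ)/6-31G(d)//B3LYP-D3(BJ)/def2-SVP moves the barrier, counted from the reactant at its lowest located minimum, by 0.3 kcal/mol, which counts as about the same, both in electronic energy in the gas phase. In the same way, set against B3LYP-D3(BJ)/def2-SVP, PBE0-D3(BJ)/def2-SVP//B3LYP-D3(BJ)/def2-SVP moves the barrier, counted from the reactant at its lowest located minimum, by 1.0 kcal/mol, which counts as about the same, both in electronic energy in the gas phase.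

Last comes the surrounding medium, taken through two continuum models for each of two solvents. Going from the gas phase to a conductor-like polarizable continuum model of acetonitrile at B3LYP-D3(BJ)/def2-SVP, in electronic energy, moves the barrier, counted from the reactant at its lowest located minimum, by 0.1 kcal/mol, which counts as about the same. With the second model of that solvent, going from the gas phase to the SMD (solvation model based on density) continuum model of acetonitrile at B3LYP-D3(BJ)/def2-SVP, in electronic energy, moves the barrier, counted from the reactant at its lowest located minimum, by 0.2 kcal/mol, which counts as about the same. Going from the gas phase to a conductor-like polarizable continuum model of toluene at B3LYP-D3(BJ)/def2-SVP, in electronic energy, moves the barrier, counted from the reactant at its lowest located minimum, by 0.1 kcal/mol, which counts as about the same. Likewise, going from the gas phase to the SMD (solvation model based on density) continuum model of toluene at B3LYP-D3(BJ)/def2-SVP, in electronic energy, moves the barrier, counted from the reactant at its lowest located minimum, by 0.4 kcal/mol, which counts as about the same.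

What remains is where the step leads. The step has a reaction energy in electronic energy between the minima at the two ends of the path at B3LYP-D3(BJ)/def2-SVP in the gas phase that comes to -0.4 kcal/mol. It shows a reaction energy in electronic energy between the minima at the two ends of the path at ωB97M-V/def2-TZVP//B3LYP-D3(BJ)/def2-SVP in the gas phase that comes to -0.6 kcal/mol.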